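`C[C@H:6]1[CH:4]=[C:5](c2ccccc2F)[CH2:3][S:8]1(=O)=O>>C/[CH:6]=[CH:4]/[C:5](c1ccccc1F)=[CH2:3].O=[S:8]=O`

`CC(=O)OC[C:5]1=[CH:4][C@H:6](C)[S:8](=O)(=O)[CH2:3]1>>CC(=O)OC[C:5](/[CH:4]=[CH:6]/C)=[CH2:3].O=[S:8]=O`

The two reactions shown share their class: either one, taken from left to right as drawn, is a cheletropic loss of sulfur dioxide from a 3-sulfolene to a diene.

The single change between the two structures is the group on C5: a 2-fluorophenyl group in the 2-fluorophenyl member, an acetoxymethyl group in the acetoxymethyl member. The left-hand side of each reaction holds one molecule, a five-membered ring of S8, C3, C5, C4 and C6, in which S8 carries two oxygen atoms, C6 carries a methyl group, and C4 and C5 are joined by a double bond. The right-hand side holds two molecules: sulfur dioxide, made up of S8 and its two oxygen atoms, and an open-chain diene with the carbon sequence C3, C5, C4, C6. In both reactions, C6-S8 breaks and C3-S8 breaks, so S8 has no bond to carbon on the right-hand side and the ring is gone. C6-C4 rises to a double bond, C5-C3 rises to a double bond, and C4-C5 drops to a single bond. C6 is a stereocentre on the left-hand side; on the right-hand side it is a member of the C6-C4 double bond, drawn trans. The changed group sits directly on C5 on both sides, an atom whose bonds change, next to C3 and C4. In the 2-fluorophenyl member a ring carbon of the group is bonded to C5, with fluorine on the neighbouring ring carbon; in the acetoxymethyl member the methylene carbon of the group is bonded to C5.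

Either member's reaction energy is a difference between the separate, relaxed molecules of the two sides: right-hand side less left-hand side; the four numbers rest on the structures optimised at B3LYP-D3(BJ)/def2-SVP, on which the harmonic frequencies are computed at the same level; lower means further towards the negative; at 1.0 kcal/mol or less apart, two reaction energies are too close to call; the level B3LYP-D3(BJ)/def2-SVP and the gas phase are common to the four reaction energies; free energy is meant at 298.15 K, with each molecule as an ideal gas at 1 atm; one molecule ends as two in both reactions: translation and rotation are gained at the cost of vibration, a gain of entropy that the free energy counts and the electronic energy does not. Taken in electronic energy, the reaction energy is 10.3 kcal/mol in the 2-fluorophenyl member's case and 8.8 kcal/mol in the acetoxymethyl member's; the acetoxymethyl member's reaction energy is the lower of the two, by 1.5 kcal/mol. In free energy the reaction energy of the 2-fluorophenyl member is -6.6 kcal/mol and that of the acetoxymethyl member -7.4 kcal/mol; with a difference of 0.8 kcal/mol no lower member is named. The difference, the acetoxymethyl member's reaction energy less the 2-fluorophenyl member's, is itself a reaction energy: that of a formal exchange, the acetoxymethyl member's reaction run forwards and the 2-fluorophenyl member's run backwards. Between electronic energy and free energy the shifts in reaction energy are -16.9 kcal/mol for the 2-fluorophenyl member, -16.2 kcal/mol for the acetoxymethyl member; the difference reads -1.5 kcal/mol in electronic energy and -0.8 kcal/mol in free energy and so changes by 0.7 kcal/mol. In this class, where 365 pairs of 285 reactions are counted, the median shift of a reaction energy is 16.4 kcal/mol in size, the median change of a difference 0.4 kcal/mol; eight in ten differences change by 0.8 kcal/mol or less; of 269 pairs with a lower member in electronic energy, that member is still the lower in free energy in 248, the other one in none, and the call is too close in 21; that count includes this pair. If a further pair from the class is to be judged, estimate the difference in free energy by the one in electronic energy; eight times out of ten the two lie within 0.8 kcal/mol; the ranking is kept in 248 of 269 ranked pairs; the 0.4 kcal/mol of a difference compares with 16.4 kcal/mol for a reaction energy on its own: at least double; what is measured is the change of the kind of energy, not the error of the harmonic treatment. Held against that rule, this pair's difference changes by 0.7 kcal/mol, within the rule's 0.8 kcal/mol; the ranking that can be given in electronic energy, with the acetoxymethyl member lower, is too close to call in free energy.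

How often such an estimate holds was counted on some computed cases of the class; for further cases it may hold less often.

The electronic reaction energies are better taken from ωB97M-V/def2-TZVP, which on the same geometries gives +18.3 kcal/mol for the 2-fluorophenyl member and +17.7 kcal/mol for the acetoxymethyl member.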